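`CCO[C:4](=[O:7])[C@H:5](C)[Si:9](C)(C)C>>CCO/[C:4]([O:7][Si:9](C)(C)C)=[CH:5]\C`

`C[C@H:5]([C:4](CC#N)=[O:7])[Si:9](C)(C)C>>C/[CH:5]=[C:4](\CC#N)[O:7][Si:9](C)(C)C`

Each of the two reactions drawn here, read from left to right, is a 1,3-shift of a silyl group from carbon to oxygen.

The single change in constitution between the two structures is the group on C4: an ethoxy group in the ethoxy member, a cyanomethyl group in the cyanomethyl member. Everything else in the two reactants is drawn alike, except for their opposite configurations at C5, which do not affect the barriers, as mirror images have the same energy. C4 is a carbonyl carbon, doubly bonded to O7 and singly bonded to C5, and C5 carries a hydrogen, a methyl group and, through Si9, a trimethylsilyl group. The reactant of the ethoxy member is an ester; that of the cyanomethyl member is a ketone with a cyano group on the methylene carbon attached to C4.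

In both reactions the Si9-O7 bond forms and the Si9-C5 bond breaks. In the same step, C5-C4 rises to a double bond and C4-O7 drops to a single bond. The varied group sits directly on C4, which forms and breaks no bond as drawn and is bonded to both C5 and O7, the two atoms that exchange Si9. The ethoxy member gives a silyl ketene acetal, and the cyanomethyl member gives a silyl enol ether. In each product, C4 still bears its varied group.

The geometries come from B3LYP-D3(BJ)/def2-SVP for both levels; the two barriers have one kind of zero: the reactant at its lowest located minimum; electronic energy and the gas phase hold for every barrier here; which barrier is the lower is said only for gaps over 1.0 kcal/mol.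

The ethoxy member's barrier stands at 37.9 kcal/mol and the cyanomethyl member's at 34.9 kcal/mol at B3LYP-D3(BJ)/def2-SVP: the two lie 3.0 kcal/mol apart, and the cyanomethyl member has the lower barrier.

At B3LYP-D3(BJ)/def2-TZVP the barrier is 36.3 kcal/mol for the ethoxy member and 33.7 kcal/mol for the cyanomethyl member, a gap of 2.6 kcal/mol with the cyanomethyl member as the lower.

Going from B3LYP-D3(BJ)/def2-SVP to B3LYP-D3(BJ)/def2-TZVP, the barrier of the ethoxy member moves by -1.6 kcal/mol, that of the cyanomethyl member by -1.2 kcal/mol; the cyanomethyl member's barrier less the ethoxy member's makes a gap of -3.0 kcal/mol before the change and of -2.6 kcal/mol after, a move of 0.4 kcal/mol.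

With 196 pairs of 185 reactions of this class counted, a barrier's move has a median size of 1.6 kcal/mol, a gap's move one of 0.4 kcal/mol, and eight of ten gaps move by no more than 0.7 kcal/mol; where the gap is called at B3LYP-D3(BJ)/def2-SVP, in 127 pairs, the order holds at B3LYP-D3(BJ)/def2-TZVP in 115, turns in none and is too close to call in 12; this pair is among those counted.

As for a further pair of this class, what the gap is at B3LYP-D3(BJ)/def2-SVP serves as the estimate at B3LYP-D3(BJ)/def2-TZVP, and 0.7 kcal/mol is what eight of ten keep within; against a gap's 0.4 kcal/mol, a barrier's own median move is 1.6 kcal/mol: twice as much or more; these numbers are on the change of level alone, not on how true either level is.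

For this pair the gap's move is 0.4 kcal/mol: within the 0.7 kcal/mol of eight in ten; the order of the two holds, with the cyanomethyl member the lower at B3LYP-D3(BJ)/def2-SVP as at B3LYP-D3(BJ)/def2-TZVP.

How often such an estimate holds was counted on some computed cases of the class; for further cases it may hold less often.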